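As drawn, the reaction is `CC1(C)CC(=O)[N-:5][N+:7]1=[CH2:9].C[CH:2]=[O:3]>>CC1(C)CC(=O)[N:5]2[N:7]1[CH2:9][C@H:2](C)[O:3]2`. The molecule with the two nitrogens is a five-membered ring. In it, N5 carries the negative formal charge and is bonded to the carbonyl carbon of the ring. N7 carries the positive formal charge, is bonded to the ring carbon with its two methyl groups, and is doubly bonded to the methylene carbon C9. In the other partner, C2 bears a methyl group and a hydrogen and is doubly bonded to O3.

What must change on the way to the right-hand side? C9-C2 forms and N5-O3 forms. C9-N7 drops to a single bond, and C2-O3 drops to a single bond. The product has two five-membered rings that share both nitrogens.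

The step drawn here, read from left to right, is a 1,3-dipolar cycloaddition of an azomethine imine to a carbonyl group.

This way round is one of two ways in which these two partners could add; calculation alone does not settle which way such partners take in an experiment.

How high is the saddle point of this step? Unless the sentence names something else, read every energy as electronic energy at ωB97M-V/def2-TZVP on geometries from B3LYP-D3(BJ)/def2-SVP in the gas phase and every barrier as measured from the separated molecules. For the exo transition state, the calculation gives a barrier of 21.4 kcal/mol above the separated molecules, in electronic energy at ωB97M-V/def2-TZVP//B3LYP-D3(BJ)/def2-SVP in the gas phase.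

What does vibration add to that figure? Zero-point energy is the vibrational energy that a molecule retains in its lowest vibrational state. Once it is counted, the saddle point stands at a barrier of 23.9 kcal/mol above the separated molecules, in electronic energy with zero-point energy at ωB97M-V/def2-TZVP//B3LYP-D3(BJ)/def2-SVP in the gas phase.

Which figure belongs to the thermal quantities? Enthalpy comes next, with a barrier of 22.7 kcal/mol above the separated molecules, in enthalpy at ωB97M-V/def2-TZVP//B3LYP-D3(BJ)/def2-SVP in the gas phase. Free energy then brings a barrier of 37.6 kcal/mol above the separated molecules, in free energy (harmonic, 1 atm) at ωB97M-V/def2-TZVP//B3LYP-D3(BJ)/def2-SVP in the gas phase.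

What hangs on the treatment of the low modes? The alternative treatment carries a barrier of 37.4 kcal/mol above the separated molecules, in free energy (low modes after Grimme, 1 atm) at ωB97M-V/def2-TZVP//B3LYP-D3(BJ)/def2-SVP in the gas phase.

And the standard state? The harmonic treatment now carries a barrier of 35.7 kcal/mol above the separated molecules, in free energy (harmonic, 1 M) at ωB97M-V/def2-TZVP//B3LYP-D3(BJ)/def2-SVP in the gas phase. The low-mode treatment carries a barrier of 35.5 kcal/mol above the separated molecules, in free energy (low modes after Grimme, 1 M) at ωB97M-V/def2-TZVP//B3LYP-D3(BJ)/def2-SVP in the gas phase.

From where is the count begun? The two partners also form a complex, and this minimum is a starting point of its own. From it, the calculation has a barrier of 31.3 kcal/mol above the complex of the two partners, in electronic energy at ωB97M-V/def2-TZVP//B3LYP-D3(BJ)/def2-SVP in the gas phase. The free energy from the same minimum comes out as a barrier of 35.0 kcal/mol above the complex of the two partners, in free energy (harmonic, 1 atm) at ωB97M-V/def2-TZVP//B3LYP-D3(BJ)/def2-SVP in the gas phase.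

How far apart do the two zeros lie at the level of the geometries? Counted from the complex of the two partners the barrier in electronic energy at B3LYP-D3(BJ)/def2-SVP in the gas phase is 12.5 kcal/mol higher than counted from the separated molecules. The depth of the complex is no sharp number here: in a double-zeta basis close partners borrow each other's basis functions, and that lowers both the complex and the transition state by a few kcal/mol against the separated molecules.

Where does the step lead? The step shows a 24.6 kcal/mol reaction energy between the minima at the two ends of the path, in electronic energy at B3LYP-D3(BJ)/def2-SVP in the gas phase. It also shows an 18.0 kcal/mol reaction energy between the minima at the two ends of the path, in electronic energy at ωB97M-V/def2-TZVP//B3LYP-D3(BJ)/def2-SVP in the gas phase.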